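Exam question: for the step `CC(C)C[C:2]1=[CH:9][CH2:8][S:4](=O)(=O)[CH2:7][CH:6]=[CH:1]1>>CC(C)C/[C:2]([CH:9]=[CH2:8])=[CH:1]/[CH:6]=[CH2:7].O=[S:4]=O`, which bonds change, how high is the barrier, and where on the path does the transition state lie?

The ring of `CC(C)C[C:2]1=[CH:9][CH2:8][S:4](=O)(=O)[CH2:7][CH:6]=[CH:1]1` has seven atoms. Sulfur S4 carries two oxygen atoms and stands between the methylene carbons C7 and C8. C7 is joined to C6, and C8 is joined to C9. C2 bears the isobutyl group and is bonded to C9 and C1. Two bonds break, C8-S4 and C7-S4, which gives the triene `[CH2:7]=[CH:6]/[CH:1]=[C:2](\[CH:9]=[CH2:8])CC(C)C` and sulfur dioxide `O=S=O`. As drawn, each of C8-C9, C2-C1 and C6-C7 rises to a double bond, while each of C9-C2 and C1-C6 drops to a single bond.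

The step drawn here, read from left to right, is a cheletropic loss of sulfur dioxide from a 2,7-dihydrothiepine 1,1-dioxide to a hexa-1,3,5-triene whose middle double bond is cis along the chain.

The forecaster reasoned that C7-S4 and C8-S4 would break in one concerted event. Sulfur dioxide should be an excellent leaving fragment and should ease the barrier. Against that, the two strong sigma bonds to sulfur would have to stretch first. The forecaster reasoned that the isobutyl group on C2 would stabilise the allylic character developing along C8, C9 and C2, so that C8-S4 should run ahead of C7-S4. The forecaster concluded that the transition state should be central, because the carbon-sulfur bonds would have to stretch far before the pi system gained much.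

Now the path itself, from the reactant end. The level is B3LYP-D3(BJ)/def2-SVP in the gas phase and the energies are given in electronic energy, unless something else is named; a barrier is counted from the minimum at the reactant end of the path. By bond order is meant the Wiberg bond order in the IAO basis.

The atoms to look at are C8, C7 and S4. At 1% of the stretch of the path in which the bonds change the electronic energy at B3LYP-D3(BJ)/def2-SVP in the gas phase is 4.8 kcal/mol above the minimum at the reactant end of the path, with C8-S4 at 1.94 Å (bond order 0.66), C7-S4 at 1.86 Å (0.70).

Where does the transition state lie? The transition state comes at 51% of the stretch of the path in which the bonds change. For C8, C7 and S4 at that point, at 51% of the stretch of the path in which the bonds change the electronic energy at B3LYP-D3(BJ)/def2-SVP in the gas phase is 19.7 kcal/mol above the minimum at the reactant end of the path, with C8-S4 at 2.50 Å (bond order 0.21), C7-S4 at 2.23 Å (0.35). At 51% of that stretch the path is not yet at its end: the energy there lies 9.5 kcal/mol above the minimum at the product end of the path. The step has a 10.2 kcal/mol reaction energy in electronic energy between the minima at the two ends of the path at B3LYP-D3(BJ)/def2-SVP in the gas phase.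

How high is the barrier? The calculation gives a 36.6 kcal/mol barrier in electronic energy above the minimum at the reactant end of the path at ωB97M-V/def2-TZVP//B3LYP-D3(BJ)/def2-SVP in the gas phase. The path itself has a 19.7 kcal/mol barrier in electronic energy above the minimum at the reactant end of the path at B3LYP-D3(BJ)/def2-SVP in the gas phase. On the barrier, the blind forecast of 28.0 kcal/mol for the barrier in electronic energy above the minimum at the reactant end of the path at B3LYP-D3(BJ)/def2-SVP in the gas phase was 8.3 kcal/mol too high.

For the position of the transition state, the blind forecast that the transition state would be central does not hold: judged by how far the bond changes have come at the transition state, 63% on average (under 40% early, over 60% late), the transition state is late; the per cent of the stretch says where it lies on the way, which is another measure.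

Do C8-S4 and C7-S4 change one after the other? The blind forecast that C8-S4 would change before C7-S4 along the path has the numbers leaning in its favour: they put C8-S4 ahead at the transition state, though not by enough on every measure for a firm call.

And the shape of the path? The forecast that the path would run in one stage holds: the path runs in one stage. B3LYP-D3(BJ)/def2-SVP puts this step's reaction energy too low: on the same geometries ωB97M-V/def2-TZVP gives +21.7 kcal/mol.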